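`C[C:4](C)=[N+:5]=[N-:3].C[C:6](C)=[CH:7]C1CC1>>C[C:4]1(C)[N:5]=[N:3][C:6](C)(C)[CH:7]1C1CC1`

`C[C:4](C)=[N+:5]=[N-:3].COC[CH:7]=[C:6](C)C>>COC[CH:7]1[C:4](C)(C)[N:5]=[N:3][C:6]1(C)C`

The two reactions drawn here belong to one class: read from left to right, each is a 1,3-dipolar cycloaddition of a diazo compound to an alkene.

The single change between the two structures lies on C7 of the alkene. The cyclopropyl member carries a cyclopropyl group there, a three-membered carbon ring joined to C7 through one of its ring carbons; the methoxymethyl member carries a methoxymethyl group, joined to C7 through its methylene carbon, with the oxygen and its methyl group beyond that carbon. C7 is itself a reacting atom, and the changed group sits directly on an atom that gains a bond. The diazo compound is the same in both reactions: C4 bears two methyl groups and is double-bonded to N5, which carries the formal positive charge, and N5 is double-bonded to N3, which carries the formal negative charge. In each alkene, C6 bears two methyl groups and is double-bonded to C7, which also bears one hydrogen. Two bonds form, C4-C7 and N3-C6, and none is drawn as breaking. C4-N5 drops to a single bond, and C7-C6 drops to a single bond. Each product is a ring of five atoms, C4, N5, N3, C6 and C7, with a double bond between the two nitrogens.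

The barriers are given in electronic energy, in the gas phase; a gap is called only where it is larger than 1.0 kcal/mol; one set of geometries, from B3LYP-D3(BJ)/def2-SVP, serves both levels; for either member a barrier is the height above the separated molecules. The barriers at B3LYP/def2-SVP are 23.0 kcal/mol for the cyclopropyl member and 20.4 kcal/mol for the methoxymethyl member; the gap is 2.6 kcal/mol, and the lower barrier is the methoxymethyl member's. At B3LYP-D3(BJ)/def2-SVP one finds a barrier of 11.8 kcal/mol for the cyclopropyl member and of 9.7 kcal/mol for the methoxymethyl member: the methoxymethyl member has the lower barrier, by 2.1 kcal/mol. The cyclopropyl member's barrier moves by -11.2 kcal/mol from B3LYP/def2-SVP to B3LYP-D3(BJ)/def2-SVP, the methoxymethyl member's by -10.7 kcal/mol; the gap between the two, counted as the methoxymethyl member's barrier less the cyclopropyl member's, changes from -2.6 kcal/mol to -2.1 kcal/mol, by 0.5 kcal/mol. Taking the counted pairs of the class together, 144 pairs of 164 reactions, the same change of level moves a barrier by 7.4 kcal/mol in the median and a pair's gap by 0.5 kcal/mol, sizes without sign; eight of ten gaps move by 1.2 kcal/mol or less; 122 of the pairs have a gap that is called at B3LYP/def2-SVP: at B3LYP-D3(BJ)/def2-SVP the order is kept in 115 of these, turned round in none and too close to call in 7; this pair is among those counted. Where a further pair of the class comes in, the gap at B3LYP-D3(BJ)/def2-SVP is estimated as the gap at B3LYP/def2-SVP, plus or minus 1.2 kcal/mol in eight cases of ten; the barriers themselves move at least twice as far: 7.4 kcal/mol in the median against 0.5 kcal/mol; the 1.2 kcal/mol comes from the spread of the gaps' moves and says nothing of the error of either level. This pair's gap moves by 0.5 kcal/mol, within the allowance of 1.2 kcal/mol; the order of the two holds, with the methoxymethyl member the lower at B3LYP/def2-SVP as at B3LYP-D3(BJ)/def2-SVP.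

How often such an estimate holds was counted on some computed cases of the class; for further cases it may hold less often.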